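`CC(C)(C)[C@@H:5]1[CH:4]=[CH:7][CH2:9][N:6]=[N:3]1>>CC(C)(C)/[CH:5]=[CH:4]/[CH:7]=[CH2:9].[N:6]#[N:3]`

`C[C@H:5]1[CH:4]=[CH:7][CH2:9][N:6]=[N:3]1>>C/[CH:5]=[CH:4]/[CH:7]=[CH2:9].[N:6]#[N:3]`

One class holds both reactions shown: taken from left to right as drawn, either one is a retro-Diels-Alder loss of dinitrogen from a 3,6-dihydropyridazine to a diene.

In the tert-butyl member and the methyl member alike, one molecule stands on the left-hand side, a six-membered ring of four carbon atoms and two nitrogen atoms, and two molecules stand on the right-hand side, an open-chain diene and dinitrogen. The ring atoms run C5, C4, C7, C9, N6, N3 and back to C5, with double bonds at C4-C7 and N6-N3. The bond changes are the same for both members. C5-N3 and C9-N6 are gone on the right-hand side, so the two nitrogen atoms stand apart from the four-carbon chain. C5-C4 and C7-C9, single on the left-hand side, are double bonds on the right-hand side; C4-C7 is a single bond there, and N6-N3 is a triple bond. The one group that is changed stands on C5: tert-butyl in the tert-butyl member, methyl in the methyl member. On the left-hand side C5 is a ring carbon bonded to N3, so the group sits on an atom with a breaking bond. On the right-hand side the group sits on C5 at one end of the diene, on an atom of the new C5-C4 double bond, and is drawn trans to C7.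

Only the kind of energy changes; level and medium stay B3LYP-D3(BJ)/def2-SVP and the gas phase; the four numbers rest on the structures optimised at B3LYP-D3(BJ)/def2-SVP, on which the harmonic frequencies are computed at the same level; a difference of 1.0 kcal/mol or less is too close to call; above that, the lower reaction energy is the more negative or less positive one; right-hand side less left-hand side, taken between the separate, relaxed molecules of the two sides: that is either member's reaction energy; in the zero-point-corrected energy each molecule's electronic energy is raised by the zero-point energy of its harmonic vibrations.

In electronic energy the reaction energy of the tert-butyl member is -32.0 kcal/mol and that of the methyl member -33.0 kcal/mol: a difference of 1.0 kcal/mol, too close to call.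

The tert-butyl member has a reaction energy of -36.0 kcal/mol in the zero-point-corrected energy, the methyl member one of -37.3 kcal/mol; the two differ by 1.3 kcal/mol, with the methyl member the lower.

The difference, the methyl member's reaction energy less the tert-butyl member's, is itself a reaction energy: that of a formal exchange, the methyl member's reaction run forwards and the tert-butyl member's run backwards.

As the kind of energy changes, the tert-butyl member's reaction energy shifts by -4.0 kcal/mol, the methyl member's by -4.3 kcal/mol: the difference goes from -1.0 kcal/mol to -1.3 kcal/mol, a change of 0.3 kcal/mol.

The count for this class covers 315 pairs built from 253 reactions: one reaction energy shifts by 4.0 kcal/mol and a pair's difference by 0.2 kcal/mol (median sizes); in eight pairs out of ten the difference changes by 0.4 kcal/mol at most; 240 pairs can be ranked in electronic energy, and in the zero-point-corrected energy the ranking is unchanged in 230, reversed in none and lost, as too close, in 10; the pairs counted for the class include this pair.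

In the case of one more pair from this class, carry the difference in electronic energy over unchanged; eight times out of ten the difference in the zero-point-corrected energy lies within 0.4 kcal/mol of that; the ranking is kept in 230 of 240 ranked pairs; for a single reaction energy the median shift is 4.0 kcal/mol: at least twice a difference's 0.2 kcal/mol; the counts compare one setting with the other and give no verdict on the harmonic treatment.

The rule, applied to this pair, misses by 0.3 kcal/mol, within the 0.4 kcal/mol allowed; and a ranking is possible in the zero-point-corrected energy (the methyl member lower) but not in electronic energy.

How often such an estimate holds was counted on some computed cases of the class; for further cases it may hold less often.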